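At the reactant end of the path lies `CC(C)(C)[C:7]1([N+:2](=[O:4])[O-:3])CCC[CH2:5]1`, a saturated five-membered carbon ring. One ring carbon, C7, holds a tert-butyl group and a nitro group, and it bears no hydrogen. The nitro nitrogen N2 is joined to C7, with O4 drawn double to N2 and O3 drawn single and carrying the negative formal charge. The ring neighbour C5 is a methylene carbon, and H5 is one of its two hydrogens. With labels, the reaction as drawn is `CC(C)(C)[C@:7]1([N+:2](=[O:4])[O-:3])CCC[CH2:5]1>>CC(C)(C)[C:7]1=[CH:5]CCC1.[N:2](=[O:4])[OH:3]`.

As drawn, from left to right, this step is a five-centre loss of nitrous acid from a nitroalkane.

The two sides of the arrow name the changes. Two bonds break, C7-N2 and H5-C5, and one forms, H5-O3. C5-C7 rises to a double bond. H5 therefore passes from C5 to O3. The carbon product is `CC(C)(C)[C:7]1=[CH:5]CCC1`, a ring with one double bond that still bears the tert-butyl group. The other product, `[O:4]=[N:2][OH:3]`, holds N2, O3, O4 and H5.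

Three matters stay open: where the transition state lies, how high it stands, and in what order these bonds change. Two conventions come in here. The level is B3LYP-D3(BJ)/def2-SVP in the gas phase and the energies are given in electronic energy, unless something else is named; a barrier is counted from the minimum at the reactant end of the path. Bond orders are Wiberg bond orders in the IAO basis.

Now the path. The atoms to watch are H5 and O3, and the bond to watch is C7-N2. 3% into the stretch of the path in which the bonds change, the electronic energy at B3LYP-D3(BJ)/def2-SVP in the gas phase stands at 7.1 kcal/mol above the minimum at the reactant end of the path; H5-O3 is 2.10 Å long (bond order 0.02), H5-C5 is 1.09 Å long (0.92), C7-N2 is 1.74 Å long (0.71).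

Stay with H5, O3 and C7-N2 at the next point. 49% into that stretch the energy stands at 23.8 kcal/mol; H5-O3 is 1.87 Å long (bond order 0.06), H5-C5 is 1.11 Å long (0.85), C7-N2 is 2.17 Å long (0.45). The point at 49% of that stretch is not the path's end: its energy stands 9.9 kcal/mol above the minimum at the product end of the path. For the whole step the calculation finds a 13.9 kcal/mol reaction energy in electronic energy between the minima at the two ends of the path at B3LYP-D3(BJ)/def2-SVP in the gas phase.

Where does the transition state lie? The transition state lies at 82% of the stretch of the path in which the bonds change.

How high does it stand? The climb to it comes out as a barrier of 36.7 kcal/mol in electronic energy above the minimum at the reactant end of the path at B3LYP-D3(BJ)/def2-SVP in the gas phase, beside a barrier of 39.1 kcal/mol in electronic energy above the minimum at the reactant end of the path at ωB97M-V/def2-TZVP//B3LYP-D3(BJ)/def2-SVP in the gas phase.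

The path runs in one stage. How far have the bond changes come at the transition state? Judged by how far the bond changes have come at the transition state, 61% on average (under 40% early, over 60% late), the transition state is late; the per cent of the stretch says where it lies on the way, which is another measure.

Do the bonds change together or one after the other? C7-N2 reaches half of its change at 54% of the stretch of the path in which the bonds change, H5-C5 reaches half of its change at 81% of that stretch, and H5-O3 reaches half of its change at 82% of that stretch.

Where does C7-N2 stand against H5-C5 and H5-O3 at the transition state? C7-N2 is further along than H5-O3 at the transition state, and C7-N2 is further along than H5-C5 at the transition state.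

And the two bonds to H5, do they keep pace with each other? Along the path H5-C5 and H5-O3 change together.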